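Question: for the reaction `Fc1c(F)c(F)c([N:1]=[N+:2]=[N-:6])c(F)c1F.O=[N+]([O-])[CH:8]=[CH2:9]>>O=[N+]([O-])[C@H:8]1[N:1](c2c(F)c(F)c(F)c(F)c2F)[N:2]=[N:6][CH2:9]1`, where does the transition state lie, how high is the barrier, and how far have the bond changes come there?

Two bonds have to be made, N1-C8 and N6-C9, and no drawn bond has to be broken outright. In the azide `[N-:6]=[N+:2]=[N:1]c1c(F)c(F)c(F)c(F)c1F` the chain of three nitrogen atoms runs N1, N2, N6. N1 carries the pentafluorophenyl ring, N2 is the central atom with the formal positive charge, and N6 is the terminal atom with the formal negative charge. In the alkene `[CH2:9]=[CH:8][N+](=O)[O-]`, C8 carries the nitro group and C9 is the methylene end. The new bond N1-C8 joins the nitrogen bearing the ring to the carbon bearing the nitro group, and the new bond N6-C9 joins the terminal nitrogen to the methylene end. In the same step, C8-C9 drops to a single bond, and N1-N2 drops to a single bond. The link between N2 and N6 is drawn double on both sides. The product `O=[N+]([O-])[C@@H:8]1[CH2:9][N:6]=[N:2][N:1]1c1c(F)c(F)c(F)c(F)c1F` has a five-membered ring. The azide brings three of its atoms, N1, N2 and N6, and the alkene brings two, C8 and C9. The pentafluorophenyl ring stays on N1 and the nitro group stays on C8.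

As drawn, from left to right, this step is a 1,3-dipolar cycloaddition of an azide to an alkene.

The open matters lie on the path between these structures, and the answer follows that path from the reactant end onward. What follows is electronic energy at B3LYP-D3(BJ)/def2-SVP in the gas phase, with each barrier counted from the complex of the two partners, wherever nothing else is named. Bond orders are Wiberg bond orders in the IAO basis.

Where does the transition state lie? The transition state lies at 44% of the stretch of the path in which the bonds change. The atoms to look at are N1 and C8, and N6 and C9: the point at 44% of the stretch of the path in which the bonds change has an electronic energy at B3LYP-D3(BJ)/def2-SVP in the gas phase of 17.4 kcal/mol above the complex of the two partners, with 2.17 Å for N1-C8 (bond order 0.30), 1.99 Å for N6-C9 (0.46).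

How high is the barrier? The step has a 17.4 kcal/mol barrier in electronic energy above the complex of the two partners at B3LYP-D3(BJ)/def2-SVP in the gas phase, set beside a 21.6 kcal/mol barrier in electronic energy above the complex of the two partners at ωB97M-V/def2-TZVP//B3LYP-D3(BJ)/def2-SVP in the gas phase.

How far have the bond changes come at the transition state? Judged by how far the bond changes have come at the transition state, 37% on average (under 40% early, over 60% late), the transition state is early; the per cent of the stretch says where it lies on the way, which is another measure.

What stands at N1-C8 and N6-C9 past the transition state? The point at 75% of the stretch of the path in which the bonds change has an electronic energy at B3LYP-D3(BJ)/def2-SVP in the gas phase of 4.4 kcal/mol above the complex of the two partners, with 1.85 Å for N1-C8 (bond order 0.66), 1.60 Å for N6-C9 (0.88).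

The point at 75% of that stretch is not the path's end: its energy stands 24.0 kcal/mol above the minimum at the product end of the path. The step as a whole has a -19.6 kcal/mol reaction energy in electronic energy between the minima at the two ends of the path at B3LYP-D3(BJ)/def2-SVP in the gas phase.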